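Read off `CS[CH:5]=[C:6]=O.CSC=[C:2]=[O:9]>>CS/C=[C:2]1/[C@@H:5](SC)[C:6](=O)[O:9]1`, two bonds have to form, C5-C2 and C6-O9, and no bond breaks outright. C5-C6 drops to a single bond, and C2-O9 drops to a single bond. Both partners are the molecule `CSC=C=O`: one reacts through its carbon-carbon double bond C5-C6, the other through its carbon-oxygen double bond C2-O9. C5 keeps its hydrogen and its methylthio group, and C6 keeps its carbonyl oxygen. C2 keeps its double bond to the carbon that bears the second methylthio group. The product `CS/C=C1\OC(=O)[C@@H]1SC` holds a four-membered ring of three carbons and one oxygen, with that carbon-carbon double bond outside the ring. The step drawn here, read from left to right, is a [2+2] cycloaddition of two ketenes to a 4-alkylidene beta-lactone (the diketene type).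

The saddle point and the minima on both sides were optimised at B3LYP-D3(BJ)/def2-SVP in the gas phase. Every other level named below is a single point on those geometries. How high is the barrier at the level of the geometry, what is the reaction energy there, and how far do both numbers differ at the other levels? Barriers are counted from the complex of the two partners; unless something else is named they are given in electronic energy, in the gas phase, at B3LYP-D3(BJ)/def2-SVP. The step has a barrier in electronic energy above the complex of the two partners at B3LYP-D3(BJ)/def2-SVP in the gas phase that comes to 24.2 kcal/mol. The path as a whole has a reaction energy of -21.0 kcal/mol in electronic energy between the minima at the two ends of the path at B3LYP-D3(BJ)/def2-SVP in the gas phase.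

Now the basis set is exchanged while the functional of the geometry stays. The first such single point yields a barrier in electronic energy above the complex of the two partners at B3LYP-D3(BJ)/6-31G(d)//B3LYP-D3(BJ)/def2-SVP in the gas phase that comes to 21.2 kcal/mol. For the whole path it yields a reaction energy of -24.0 kcal/mol in electronic energy between the minima at the two ends of the path at B3LYP-D3(BJ)/6-31G(d)//B3LYP-D3(BJ)/def2-SVP in the gas phase. Set against B3LYP-D3(BJ)/def2-SVP, B3LYP-D3(BJ)/6-31G(d)//B3LYP-D3(BJ)/def2-SVP lowers the barrier, counted from the complex of the two partners, by 3.1 kcal/mol, both in electronic energy in the gas phase.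

A second basis set under that functional comes next. Here the calculation finds a barrier in electronic energy above the complex of the two partners at B3LYP-D3(BJ)/def2-TZVP//B3LYP-D3(BJ)/def2-SVP in the gas phase that comes to 24.4 kcal/mol. The whole path has a reaction energy of -16.5 kcal/mol in electronic energy between the minima at the two ends of the path at B3LYP-D3(BJ)/def2-TZVP//B3LYP-D3(BJ)/def2-SVP in the gas phase. Set against B3LYP-D3(BJ)/def2-SVP, B3LYP-D3(BJ)/def2-TZVP//B3LYP-D3(BJ)/def2-SVP moves the barrier, counted from the complex of the two partners, by 0.1 kcal/mol, which counts as about the same, both in electronic energy in the gas phase.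

The next functional enters with a basis set that also differs from that of the geometry. That single point comes out with a barrier in electronic energy above the complex of the two partners at M06-2X/6-31G(d)//B3LYP-D3(BJ)/def2-SVP in the gas phase that comes to 21.8 kcal/mol. Its value for the whole path is a reaction energy of -29.1 kcal/mol in electronic energy between the minima at the two ends of the path at M06-2X/6-31G(d)//B3LYP-D3(BJ)/def2-SVP in the gas phase. Set against B3LYP-D3(BJ)/def2-SVP, M06-2X/6-31G(d)//B3LYP-D3(BJ)/def2-SVP lowers the barrier, counted from the complex of the two partners, by 2.4 kcal/mol, both in electronic energy in the gas phase.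

Two single points remain, with a third functional and two basis sets. The first of them uses the basis set of the geometry. Its result for the step is a barrier in electronic energy above the complex of the two partners at ωB97X-D/def2-SVP//B3LYP-D3(BJ)/def2-SVP in the gas phase that comes to 25.8 kcal/mol. The whole path has a reaction energy of -26.4 kcal/mol in electronic energy between the minima at the two ends of the path at ωB97X-D/def2-SVP//B3LYP-D3(BJ)/def2-SVP in the gas phase. Set against B3LYP-D3(BJ)/def2-SVP, ωB97X-D/def2-SVP//B3LYP-D3(BJ)/def2-SVP raises the barrier, counted from the complex of the two partners, by 1.6 kcal/mol, both in electronic energy in the gas phase. The remaining single point, with its own basis set, gives a barrier in electronic energy above the complex of the two partners at ωB97X-D/6-311+G(d,p)//B3LYP-D3(BJ)/def2-SVP in the gas phase that comes to 24.4 kcal/mol. For the whole path there stands a reaction energy of -22.7 kcal/mol in electronic energy between the minima at the two ends of the path at ωB97X-D/6-311+G(d,p)//B3LYP-D3(BJ)/def2-SVP in the gas phase. Set against B3LYP-D3(BJ)/def2-SVP, ωB97X-D/6-311+G(d,p)//B3LYP-D3(BJ)/def2-SVP moves the barrier, counted from the complex of the two partners, by 0.2 kcal/mol, which counts as about the same, both in electronic energy in the gas phase.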